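We begin at the reactant end of the path, with every bond still as drawn, and we put the whole step on the board: `C/[C:3]([CH3:5])=[C:9](\c1ccc([N+](=O)[O-])cc1)[CH:1]=[O:8]>>C[C:3](=[CH2:5])/[C:9](c1ccc([N+](=O)[O-])cc1)=[CH:1]\[OH:8]`. Let us read the left side slowly. C9 carries a benzene ring with a nitro group para to it, and C9 also carries the aldehyde carbon C1, which is double-bonded to O8. C9 is double-bonded to C3, and C3 bears two methyl groups. C5 is the carbon of one of these methyl groups, and H5 is one of its three hydrogens. Walking from C5 to C3, on to C9, on to C1 and then to O8, we pass along a chain of five heavy atoms, with the carbon that holds H5 at one end and the oxygen of the aldehyde at the other.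

Now the right side. O8 bears the former H5, C5 is a methylene end on C3, and C3 keeps the other methyl group. Two drawn changes involve the travelling hydrogen: H5-O8 forms and H5-C5 breaks. Along the chain, C5-C3 rises to a double bond, C3-C9 drops to a single bond, C9-C1 rises to a double bond, and C1-O8 drops to a single bond. As drawn, from left to right, this step is a [1,5] sigmatropic shift of hydrogen from a methyl group, cis to the carbonyl group, to the oxygen of an enone or enal, giving a dienol.

We need one convention for the energies along this walk: unless the sentence names something else, read every energy as electronic energy at B3LYP-D3(BJ)/def2-SVP in the gas phase and every barrier as measured from the minimum at the reactant end of the path. For the bonds on the board, bond orders are Wiberg bond orders in the IAO basis. The path runs in one stage.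

Let us keep our eyes on H5, with O8 on one side and C5 on the other. 23% of the way along the stretch of the path in which the bonds change, the electronic energy at B3LYP-D3(BJ)/def2-SVP in the gas phase lies 15.5 kcal/mol above the minimum at the reactant end of the path; H5-O8 measures 1.59 Å (bond order 0.12), H5-C5 measures 1.13 Å (0.78).

Where does the transition state lie? The transition state comes at 44% of the stretch of the path in which the bonds change.

How high does that saddle point stand? The calculation finds a 24.8 kcal/mol barrier at B3LYP-D3(BJ)/def2-SVP in the gas phase, in electronic energy, above the minimum at the reactant end of the path, with a 28.3 kcal/mol barrier at ωB97M-V/def2-TZVP//B3LYP-D3(BJ)/def2-SVP in the gas phase, in electronic energy, above the minimum at the reactant end of the path right beside it.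

How far have the bond changes come at the transition state? Judged by how far the bond changes have come at the transition state, 52% on average (under 40% early, over 60% late), the transition state is central; the per cent of the stretch says where it lies on the way, which is another measure.

Past the saddle point, we return to H5 and its two neighbours, O8 and C5. 73% of the way along the stretch of the path in which the bonds change, the electronic energy at B3LYP-D3(BJ)/def2-SVP in the gas phase lies 15.3 kcal/mol above the minimum at the reactant end of the path; H5-O8 measures 0.99 Å (bond order 0.72), H5-C5 measures 1.74 Å (0.11).

The path goes on beyond the point at 73% of that stretch: the energy there is still 8.3 kcal/mol above the minimum at the product end of the path. The step as a whole has a reaction energy of 7.0 kcal/mol at B3LYP-D3(BJ)/def2-SVP in the gas phase, in electronic energy, between the minima at the two ends of the path.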